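`[Cl:1][C:2][Cl:3].Fc1c(F)c(F)c([C:6]#[C:8]c2ccccc2)c(F)c1F>>Fc1c(F)c(F)c([C:6]2=[C:8](c3ccccc3)[C:2]2([Cl:1])[Cl:3])c(F)c1F`

`[Cl:1][C:2][Cl:3].COC(OC)[C:6]#[C:8]c1ccccc1>>COC(OC)[C:6]1=[C:8](c2ccccc2)[C:2]1([Cl:1])[Cl:3]`

The pair shown is made of two reactions of a single class: each time, from left to right as drawn, an addition of a singlet carbene to an alkyne (a cyclopropene forms).

Same in both: the left-hand side is two separate molecules. One is dichlorocarbene, with C2 bonded to Cl1 and Cl3 and to nothing else. The other is an alkyne, with its triple bond between C6 and C8 and a phenyl ring on C8. The right-hand side is a single molecule, a cyclopropene, with a three-membered ring. The ring atoms are C2, C6 and C8.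

Two bonds are new, and they are the same two in both members: C2-C6 and C2-C8. Nothing is gone outright: every pair of atoms bonded on the left-hand side is still bonded on the right-hand side. C6-C8 is drawn as a triple bond on the left-hand side and as a double bond on the right-hand side.

The one group that is changed stands on C6. The pentafluorophenyl member has a benzene ring there, with five fluorines and its sixth ring carbon bonded to C6. The dimethoxymethyl member has a single carbon there, bearing one hydrogen and two methoxy groups. On each side, then, the group sits directly on an atom whose bonds change. On the left-hand side C6 is an end of the triple bond; on the right-hand side it is a ring atom, bonded to C2 and C8.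

Right-hand side less left-hand side, taken between the separate, relaxed molecules of the two sides: that is either member's reaction energy; the same structures, those optimised in the gas phase, are used in both media; lower means more negative or less positive, and a lower member is named only where the two differ by more than 1.0 kcal/mol; neither the kind of energy nor the level changes: each number is an electronic reaction energy at B3LYP-D3(BJ)/def2-SVP.

In the gas phase the reaction energy of the pentafluorophenyl member is -75.8 kcal/mol and that of the dimethoxymethyl member -78.3 kcal/mol: the dimethoxymethyl member is lower in reaction energy by 2.5 kcal/mol.

The reaction energies in a conductor-like polarizable continuum model of acetonitrile are -75.4 kcal/mol (the pentafluorophenyl member) and -76.8 kcal/mol (the dimethoxymethyl member), so that the dimethoxymethyl member lies 1.4 kcal/mol lower.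

On paper, the dimethoxymethyl member's reaction forwards and the pentafluorophenyl member's backwards add up to an exchange, whose energy is the dimethoxymethyl member's reaction energy less the pentafluorophenyl member's.

Putting the conductor-like model of acetonitrile in place of the gas phase shifts the pentafluorophenyl member's reaction energy by +0.4 kcal/mol and the dimethoxymethyl member's by +1.5 kcal/mol; with its sign, the difference is -2.5 kcal/mol before and -1.4 kcal/mol after the change, 1.1 kcal/mol apart.

From 147 reactions of this class 249 pairs were formed and counted: this change of medium shifts a reaction energy by 0.4 kcal/mol and the difference within a pair by 0.3 kcal/mol, median sizes; in eight pairs out of ten the difference changes by at most 0.8 kcal/mol; of 101 pairs with a lower member in the gas phase, that member is still the lower in the conductor-like model of acetonitrile in 77, the other one in none, and the call is too close in 24; the pairs counted for the class include this pair.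

For one more pair from the class, no correction is applied: the difference in the gas phase is taken over in the conductor-like model of acetonitrile, and eight times out of ten that misses by 0.8 kcal/mol or less; of the 101 ranked pairs the ranking survives in 77; a difference changes by 0.3 kcal/mol in the median, a reaction energy on its own shifts by 0.4 kcal/mol: more, though not twice as much; the 0.8 kcal/mol reflects how the differences scatter, not how accurate the continuum model is.

This pair: a change of 1.1 kcal/mol in the difference, outside the 0.8 kcal/mol that covers eight pairs in ten; the ranking is the same both times: the dimethoxymethyl member lies lower in the gas phase and in the conductor-like model of acetonitrile.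

How often such an estimate holds was counted on some computed cases of the class; for further cases it may hold less often.

With the geometries unchanged, a better level, ωB97M-V/def2-TZVP, gives gas-phase reaction energies of -69.9 kcal/mol for the pentafluorophenyl member and -72.0 kcal/mol for the dimethoxymethyl member.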